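`O=[N+]([O-])c1cccc([N:7]=[N+:1]=[N-:9])c1.FC(F)C[C:3]#[CH:4]`

As a chemist planning this coupling, I start with what has to be made: two new bonds, N7-C3 and N9-C4, and the drawing marks no bond as broken outright. The reaction as drawn is `O=[N+]([O-])c1cccc([N:7]=[N+:1]=[N-:9])c1.FC(F)C[C:3]#[CH:4]>>O=[N+]([O-])c1cccc(-[n:7]2[n:1][n:9][cH:4][c:3]2CC(F)F)c1`. On the left stand two separate molecules, on the right one.

The azide partner is `[N-:9]=[N+:1]=[N:7]c1cccc([N+](=O)[O-])c1`. Its chain runs N7, N1, N9: N7 carries the aromatic ring, N1 stands in the middle, and N9 is the open end of the chain. The nitro group sits on that same ring, meta to N7. The alkyne is `[CH:4]#[C:3]CC(F)F`. C4 is its terminal carbon and carries the hydrogen; C3 carries the methylene group, and that methylene leads on to the difluoromethyl end. The labels say which end goes where: N7 is to be joined to C3, and N9 to C4.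

The product is `O=[N+]([O-])c1cccc(-[n:7]2[n:1][n:9][cH:4][c:3]2CC(F)F)c1`. Its five-membered ring holds three nitrogens and two carbons. The aromatic ring and the side chain end up on neighbouring ring atoms, N7 and C3. C3-C4, the triple bond of the alkyne, and N1-N9, in the azide chain, both end up inside that ring. The nitro group and the difluoromethyl end are drawn unchanged on both sides. What the drawing leaves open is the cost of the step and where on the way its transition state lies.

The step drawn here, read from left to right, is a 1,3-dipolar cycloaddition of an azide to an alkyne.

The setting, unless another is named: electronic energy, B3LYP-D3(BJ)/def2-SVP, the gas phase, with a barrier measured from the complex of the two partners. The bond orders are of Wiberg's kind, in the IAO basis.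

The distances to watch are N7 to C3 and N9 to C4. In the calculation, 1% into the stretch of the path in which the bonds change, the electronic energy at B3LYP-D3(BJ)/def2-SVP in the gas phase stands at 13.5 kcal/mol above the complex of the two partners; N7-C3 is 2.53 Å long (bond order 0.06), N9-C4 is 2.45 Å long (0.08).

Where does the transition state lie? The transition state comes at 30% of the stretch of the path in which the bonds change. Judged by how far the bond changes have come at the transition state, 23% on average (under 40% early, over 60% late), the transition state is early; the per cent of the stretch says where it lies on the way, which is another measure. The path runs in one stage.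

How high is that barrier? The calculation gives a 20.8 kcal/mol barrier at B3LYP-D3(BJ)/def2-SVP in the gas phase, in electronic energy, above the complex of the two partners. Beside it stands a 25.3 kcal/mol barrier at ωB97M-V/def2-TZVP//B3LYP-D3(BJ)/def2-SVP in the gas phase, in electronic energy, above the complex of the two partners.

Now back to the same atoms, N7 with C3 and N9 with C4, at a point on the product side of the transition state. On the computed path, 97% into the stretch of the path in which the bonds change, the electronic energy at B3LYP-D3(BJ)/def2-SVP in the gas phase stands at 47.4 kcal/mol below the complex of the two partners; N7-C3 is 1.51 Å long (bond order 1.11), N9-C4 is 1.38 Å long (1.28).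

The point at 97% of that stretch is not the path's end: its energy stands 15.2 kcal/mol above the minimum at the product end of the path. The step carries a reaction energy of -62.6 kcal/mol at B3LYP-D3(BJ)/def2-SVP in the gas phase, in electronic energy, between the minima at the two ends of the path.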